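`CC(=O)O/[CH:4]=[CH:2]/[CH:5]=[CH2:9].C[C:8](c1ccco1)=[S:6]`

Bonds to make: C9-C8 and C4-S6, across `CC(=O)O/[CH:4]=[CH:2]/[CH:5]=[CH2:9].C[C:8](c1ccco1)=[S:6]>>CC(=O)O[C@@H:4]1[CH:2]=[CH:5][CH2:9][C@:8](C)(c2ccco2)[S:6]1`.

As drawn, from left to right, this step is a hetero-Diels-Alder reaction of a diene with a thiocarbonyl compound.

The four-carbon partner is a chain running C4, C2, C5, C9, with double bonds at C2-C4 and C9-C5 and a single bond at C5-C2 between them. C9 is a methylene end. C4 carries one hydrogen and the oxygen of an acetate ester group, and that oxygen and C5 are drawn trans across the C2-C4 double bond. The other partner has its double bond between C8 and S6. C8 also carries a methyl group and a furan ring, attached through the ring carbon next to the furan oxygen. C8-S6, C2-C4 and C9-C5 each drops to a single bond, and C5-C2 rises to a double bond. New in the product is a six-membered ring of S6, C4, C2, C5, C9 and C8, with its one carbon-carbon double bond at C5-C2. S6 now links C4 and C8. C4 bears sulfur, oxygen and hydrogen; C8 bears sulfur, C9, the methyl group and the furan ring. Both are stereocentres. The transition state is endo, and there the reacting atoms form a ring of six atoms.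

Gas phase, electronic energies, barriers from the separated molecules; the geometries come from B3LYP-D3(BJ)/def2-SVP. Between M06-2X/def2-TZVP and ωB97M-V/def2-TZVP this step's barrier moves by +0.2 kcal/mol: from 12.6 kcal/mol to 12.8 kcal/mol. In its class the 148 steps computed alike have a median move of +0.6 kcal/mol; eight of ten moves range from -0.5 kcal/mol to +1.2 kcal/mol: this step lies inside that span. A median move of +0.6 kcal/mol is less than the scatter around it: the allowance counts for more than the median; for a next step of this class computed alike, add the class's median to its barrier at M06-2X/def2-TZVP and allow 1.1 kcal/mol either way for the barrier at ωB97M-V/def2-TZVP: in eight of ten cases or more a counted step stayed within the allowance. Left as they are, this step's two barriers are 0.2 kcal/mol apart; the median puts the sum at 13.2 kcal/mol, a distance of 0.4 kcal/mol: within the allowance; here the barrier at M06-2X/def2-TZVP taken as it is lies nearer than the sum. The 148 steps counted include this step.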